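Let's start with what you can read off the structures, so here is the step as drawn: `c1cc([C:2]#[C:5][CH2:8][B:9]2OCCO2)co1.FC(F)[CH:4]=[O:3]>>FC(F)[C@@H:4]([C:2](c1ccoc1)=[C:5]=[CH2:8])[O:3][B:9]1OCCO1`. Take the partner with the boron. C2 carries a furan ring and is triple-bonded to C5. C5 is joined to the methylene carbon C8, and C8 carries the boron B9. B9 also carries two oxygens, joined to each other by a bridge of two carbons. Now take the other partner, an aldehyde. C4 is double-bonded to O3, and it carries a hydrogen and a difluoromethyl group.

The step drawn here, read from left to right, is a propargylboration of an aldehyde, in which the far end of the triple bond takes the carbonyl carbon over a ring of six.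

Now compare the two sides of the drawing. C2-C4 forms, B9-O3 forms and C8-B9 breaks. As drawn, O3-C4 drops to a single bond and C5-C8 rises to a double bond. C2-C5 is a triple bond on the left and a double bond on the right. So on the right, C5 stands between two double bonds, one to C2 and one to C8. The boron now hangs on O3, and its two oxygens stay on it. The bonds to watch on the path are C2-C4, B9-O3 and C8-B9.

Two conventions go with the numbers that come now. The level is B3LYP-D3(BJ)/def2-SVP in the gas phase, the energies are given in electronic energy and a barrier is counted from the complex of the two partners, unless something else is named. Bond orders are Wiberg bond orders in the IAO basis and charges are IAO charges.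

Where does the transition state lie? The transition state comes at 59% of the stretch of the path in which the bonds change. Look there at C2 and C4, at B9 and O3, and at C8 and B9. 59% into the stretch of the path in which the bonds change, the electronic energy at B3LYP-D3(BJ)/def2-SVP in the gas phase stands at 11.6 kcal/mol above the complex of the two partners; C2-C4 is 2.21 Å long (bond order 0.30), B9-O3 is 1.52 Å long (0.72), C8-B9 is 1.76 Å long (0.62). For that crest the calculation gives a barrier of 11.6 kcal/mol above the complex of the two partners, in electronic energy at B3LYP-D3(BJ)/def2-SVP in the gas phase. Beside it stands a barrier of 14.3 kcal/mol above the complex of the two partners, in electronic energy at ωB97M-V/def2-TZVP//B3LYP-D3(BJ)/def2-SVP in the gas phase.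

Which of the three bonds has come furthest at that transition state? At the transition state, C2-C4 is less advanced than B9-O3, and at the transition state, C8-B9 is less advanced than B9-O3. At the transition state, C8-B9 and C2-C4 are about equally far along. And how far along is the transition state as a whole? Judged by how far the bond changes have come at the transition state, 43% on average (under 40% early, over 60% late), the transition state is central; the per cent of the stretch says where it lies on the way, which is another measure.

Do the bonds change together or one after the other? Along the path C2-C4 lags behind B9-O3, and along the path C8-B9 lags behind B9-O3. Along the path C2-C4 and C8-B9 change together. Along the path the bonds change in one stage. Now place each bond on the stretch. B9-O3 reaches half of its change at 41% of the stretch of the path in which the bonds change, C2-C4 reaches half of its change at 68% of that stretch, and C8-B9 reaches half of its change at 68% of that stretch.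

Now look at C2 and C4, at B9 and O3, and at C8 and B9. 99% into the stretch of the path in which the bonds change, the electronic energy at B3LYP-D3(BJ)/def2-SVP in the gas phase stands at 18.0 kcal/mol below the complex of the two partners; C2-C4 is 1.58 Å long (bond order 0.90), B9-O3 is 1.37 Å long (1.08), C8-B9 is 2.48 Å long (0.07). At 99% of that stretch the path is not yet at its end: the energy there lies 20.1 kcal/mol above the minimum at the product end of the path. For the step as a whole you have a reaction energy that comes to -38.1 kcal/mol between the minima at the two ends of the path, in electronic energy at B3LYP-D3(BJ)/def2-SVP in the gas phase.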